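The substrate, `O=C(c1cc[c:1](Nc2nccc(-c3nccs3)n2)[cH:9][cH:2]1)N1CCC(N2CCCC2)CC1`, is a benzene ring in which C9 carries a hydrogen. C9 is bonded on one side to C1, which bears the amino nitrogen linked to the pyrimidine ring, and on the other to C2, a ring carbon with its own hydrogen. The ring carbon para to C1 bears the amide carbonyl. Two radicals are set against this same C9: the methyl radical, `[CH3]`, and the trifluoromethyl radical, `F[C](F)F`. For the methyl radical the step is drawn as `O=C(c1cc[c:1](Nc2nccc(-c3nccs3)n2)[cH:9][cH:2]1)N1CCC(N2CCCC2)CC1.[CH3:8]>>O=C(C1=[CH:2][C@H:9]([CH3:8])[C:1](Nc2nccc(-c3nccs3)n2)C=C1)N1CCC(N2CCCC2)CC1`, and for the trifluoromethyl radical as `O=C(c1cc[c:1](Nc2nccc(-c3nccs3)n2)[cH:9][cH:2]1)N1CCC(N2CCCC2)CC1.F[C:8](F)F>>O=C(C1=[CH:2][C@@H:9]([C:8](F)(F)F)[C:1](Nc2nccc(-c3nccs3)n2)C=C1)N1CCC(N2CCCC2)CC1`. C9-C8 is the one new bond, and in each product C9 carries the new group and a hydrogen. The one change sits on C8, which bears three hydrogens in one member and three fluorines in the other. The numbers come from OrbMol v2, a neural network potential.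

The forecaster expected the methyl radical to gain little polar help from the ring. The forecaster reasoned that the strongly electrophilic trifluoromethyl radical would draw charge from the ring at a carbon next to the amino nitrogen. Its pyramidal shape should call for little reorganisation, and its new carbon-carbon bond should be stronger. The forecaster concluded that both polar and bond-strength effects would favour the trifluoromethyl radical. It expected that member to have the lower barrier and guessed a figure for the gap.

The scale is gas-phase electronic energy, and a barrier counts from the separated molecules, unless said otherwise. The blind forecast that the trifluoromethyl radical member would have the lower barrier holds: the barrier for the trifluoromethyl radical member, -1.1 kcal/mol, is lower than that for the methyl radical member, 7.2 kcal/mol. Each barrier comes from one starting conformer only. As for the gap between the two members, the blind forecast of 6.0 kcal/mol for the gap by which the trifluoromethyl radical member would lie below the other, came out 2.3 kcal/mol too small. In the calculation, the barrier of the methyl radical member lies 8.3 kcal/mol above that of the trifluoromethyl radical member. One correction fitted to DFT is in the numbers, the separated reactants raised by four tenths of a kcal/mol.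

The bond to look at in the two transition states is the forming one. C9-C8 at the transition state of the trifluoromethyl radical member, 2.24 Å, is longer than that bond at the transition state of the methyl radical member, 2.20 Å. Next come the products. The reaction energy between the separate, relaxed molecules of the two sides for the trifluoromethyl radical member, -26.4 kcal/mol, is lower than that for the methyl radical member, -17.6 kcal/mol. The potential mimics ωB97M-V/def2-TZVPD.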